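Which groups stand on the atoms that react? The reaction as drawn is `CC(C)/[CH:7]=[S+:5]/[O-:6].C/[CH:4]=[CH:9]\C(F)(F)F>>CC(C)[C@@H:7]1[S:5][O:6][C@@H:4](C)[C@H:9]1C(F)(F)F`. C7 carries an isopropyl group and one hydrogen. It is doubly bonded to S5, and S5 in turn holds O6, with a formal positive charge drawn on S5 and a formal negative charge on O6. Across C7-S5 the drawing places O6 trans to the isopropyl group.

What does the other reactant bring? It is an alkene with C4 and C9 joined by a double bond. C4 carries a methyl group and one hydrogen, and C9 carries a trifluoromethyl group and one hydrogen. The two groups are drawn cis to each other.

Which ends meet? The chain of C7, S5 and O6 has two end atoms, C7 and O6, and the alkene offers C4 and C9. The product pairs them in one way: C7, with its isopropyl group, meets C9, with its trifluoromethyl group, and O6 meets C4, with its methyl group. Thus C7-C9 forms and O6-C4 forms, in the same step.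

What becomes of the double bonds? C7-S5 drops to a single bond, and C9-C4 drops to a single bond. S5 ends with two single bonds, one to C7 and one to O6, and the formal charges of the drawing are gone.

What does the product look like? The structure `CC(C)[C@@H:7]1[S:5][O:6][C@@H:4](C)[C@H:9]1C(F)(F)F` is a five-membered ring that runs C7, S5, O6, C4, C9 and back to C7. Sulfur and oxygen are neighbours in it. The three ring carbons carry the three carbon substituents: the isopropyl group on C7, the trifluoromethyl group on C9 and the methyl group on C4. Each of these ring carbons keeps one hydrogen.

What shape has the saddle point? The transition state of this step is exo, and at it the reacting atoms form a ring of five atoms.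

How high does that saddle point stand?

Each number in a solvent rests on single points at the gas-phase geometries, in electronic energy at B3LYP-D3(BJ)/def2-SVP, and is set against the gas phase; the barrier is counted from the complex of the two partners; up to 0.5 kcal/mol counts as about the same. In the calculation, this step has a barrier of 14.6 kcal/mol in the gas phase.

Acetonitrile raises the barrier by 0.6 kcal/mol in the conductor-like model and raises it by 0.3 kcal/mol in SMD: the second counts as about the same as in the gas phase. Toluene raises the barrier by 0.3 kcal/mol in the conductor-like model and raises it by 0.3 kcal/mol in SMD: both count as about the same as in the gas phase. Acetonitrile and toluene leave the barrier about where the other does, 0.3 kcal/mol apart, both in the conductor-like model.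

By charge is meant the IAO charge. The labelled atoms are C7, S5 and O6 of the one reactant and C4 and C9 of the alkene: C7-C9 forms, O6-C4 forms, C7-S5 drops to a single bond and C9-C4 drops to a single bond. The labelled atoms bear 0.45 e less charge, whatever its sign, at the transition state than at the reactant end of the path. In every 100 steps computed alike whose labelled atoms bear over 0.10 e less charge, signs aside, at the transition state, acetonitrile in the conductor-like model lowers the barrier in 31, raises it in 34 and leaves it about the same in 35: this step belongs to the 34 with the higher barrier; in SMD acetonitrile leaves this step's barrier about the same. The def2-SVP basis is too small for the bonds of oxidised sulfur. With the geometries unchanged, a better level, ωB97M-V/def2-TZVP, gives this step a gas-phase barrier of 22.6 kcal/mol.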